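`COC[NH2+:5][BH3-:6].C/[CH:8]=[N:7]/C>>COC[NH:5][BH2:6].C[CH2:8][NH:7]C`

`c1ccc([NH2+:5][BH3-:6])cc1.C/[CH:8]=[N:7]/C>>c1ccc([NH:5][BH2:6])cc1.C[CH2:8][NH:7]C`

Taken from left to right as drawn, the one reaction is a transfer of two hydrogens from an amine borane to an imine and so is the other.

One swap separates the two drawings: the methoxymethyl member has a methoxymethyl group on N5 where the phenyl member has a phenyl group. Left-hand side, in both: an amine borane, drawn with a positive charge on N5 and a negative one on B6, plus the imine, with its double bond between C8 and N7. Right-hand side, in both: a neutral molecule with N5 bonded to B6, plus a neutral secondary amine. Bond bookkeeping, the same for both members: H5-N7 and H6-C8 are new on the right, while H5-N5 and B6-H6 are gone. C8-N7 drops to a single bond. That leaves N5 with one hydrogen and B6 with two. The changed group sits directly on N5, an atom whose bonds change, on both sides of the arrow. It is attached through its methylene carbon in the methoxymethyl member and through a ring carbon in the phenyl member. The methoxymethyl oxygen and the remaining ring carbons lie further off. On the right, the group stands in the boron-containing product. The imine and the secondary amine are the same in both members.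

One definition serves both members: right-hand side less left-hand side, taken between the separate, relaxed molecules of the two sides; the same structures, those optimised at B3LYP-D3(BJ)/def2-SVP, are used at both levels; only the level changes; the reaction energies stay electronic and in the gas phase; lower means more negative or less positive, and a lower member is named only where the two differ by more than 1.0 kcal/mol.

The reaction energies at B3LYP/def2-SVP are -26.2 kcal/mol (the methoxymethyl member) and -31.2 kcal/mol (the phenyl member); the two differ by 5.0 kcal/mol, with the phenyl member the lower.

For the reaction energy at B3LYP-D3(BJ)/def2-SVP the calculation returns -26.5 kcal/mol for the methoxymethyl member and -30.6 kcal/mol for the phenyl member; the difference comes to 4.1 kcal/mol, and the lower value belongs to the phenyl member.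

Subtracting the methoxymethyl member's reaction energy from the phenyl member's gives the energy of a formal exchange: the phenyl member's reaction forwards, the methoxymethyl member's backwards.

On going from B3LYP/def2-SVP to B3LYP-D3(BJ)/def2-SVP the reaction energy of the methoxymethyl member shifts by -0.3 kcal/mol, the one of the phenyl member by +0.6 kcal/mol; the difference was -5.0 kcal/mol and becomes -4.1 kcal/mol: a change of 0.9 kcal/mol.

The count for this class covers 151 pairs built from 125 reactions: signs aside, the median is 0.3 kcal/mol for a reaction energy's shift and 0.2 kcal/mol for a difference's change, and 0.7 kcal/mol bounds the change in eight pairs out of ten; 97 pairs can be ranked at B3LYP/def2-SVP, and at B3LYP-D3(BJ)/def2-SVP the ranking is unchanged in 89, reversed in none and lost, as too close, in 8; that count includes this pair.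

Looking ahead to the next pair of this class, estimate the difference at B3LYP-D3(BJ)/def2-SVP by the one at B3LYP/def2-SVP; eight times out of ten the two lie within 0.7 kcal/mol; the lower member stays the lower in 89 of 97 pairs that can be ranked; for a single reaction energy the median shift is 0.3 kcal/mol, above the difference's 0.2 kcal/mol yet under two times that; the accuracy of either level is not what these counts test.

This pair: a change of 0.9 kcal/mol in the difference, outside the 0.7 kcal/mol that covers eight pairs in ten; the ranking is the same both times: the phenyl member lies lower at B3LYP/def2-SVP and at B3LYP-D3(BJ)/def2-SVP.

How often such an estimate holds was counted on some computed cases of the class; for further cases it may hold less often.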